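The groups at the reacting atoms can be read directly from the reaction as drawn, `O=[C:2]=[CH2:5].O=[C:9]=[CH:8]F>>O=[C:2]1[CH2:5][C:9](=O)[C@@H:8]1F`. Four carbon atoms take part: two are carbonyl carbons and two are terminal carbons. In the unsubstituted partner, `O=[C:2]=[CH2:5]`, C2 carries an oxygen atom through a double bond and is joined through a second double bond to C5. C5 bears two hydrogen atoms, which makes it a methylene end. In the other partner, `O=[C:9]=[CH:8]F`, C9 stands where C2 stands in its partner, with a double bond to oxygen and a double bond to C8. C8 bears one hydrogen atom and one fluorine atom. The fluorine atom is the only substituent other than hydrogen on a terminal carbon in the whole system, and it is bonded directly to a reacting atom. C2 and C9 carry nothing beyond their oxygen atoms and their carbon neighbours.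

As drawn, from left to right, this step is a [2+2] cycloaddition of two ketenes to a cyclobutane-1,3-dione.

The product, `O=[C:2]1[CH2:5][C:9](=O)[C@@H:8]1F`, has a ring of four carbon atoms, with C2, C5, C9 and C8 in that sequence around it. Two bonds form. C5-C9 forms between the methylene end of one partner and the carbonyl carbon of the other. C2-C8 forms between the carbonyl carbon of the methylene-bearing partner and the fluorine-bearing carbon. Each new bond therefore links a terminal carbon to a carbonyl carbon. No bond breaks outright. C5-C2 drops to a single bond, and C8-C9 drops to a single bond. All four edges of the ring are then carbon-carbon single bonds as drawn. C2 and C9 share no bond in the product, and each of them is bonded to both C5 and C8. C5 keeps its two hydrogen atoms and is now a ring methylene between the two carbonyl carbons. C8 keeps its hydrogen and fluorine atoms and likewise stands between those two carbonyl carbons. The drawing gives the connectivity at the two ends of the step and nothing on the path between them. Both oxygen atoms remain carbonyl oxygens in the product, one on C2 and one on C9.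

Counted from the complex of the two partners, the energies are electronic, at B3LYP-D3(BJ)/def2-SVP in the gas phase; how far a bond has come is measured by the share made of its change in Wiberg bond order from end to end of the path. 9.0 kcal/mol up to the saddle point, -30.6 kcal/mol from end to end of the path. The saddle point in numbers: C5-C9 1.81 Å (bond order 0.55) and C2-C8 2.80 Å (bond order 0.10). 35%: so far, on the mean, the two forming bonds have come at the saddle point; over 68 steps of the class, computed alike, the median is 39%, and the middle eight tenths run from 29% to 47%: this step lies inside that span. Up to a reaction energy of -27.8 kcal/mol, their median, these steps make up the more downhill half, with saddle points at a median of 33%; the other half at 43%: in this class the bonds have come less far at the saddle points of the more downhill steps; this step is of the more downhill half. Beside two other classes computed alike, from the most downhill on, each with its median reaction energy and the median of how far the bonds have come at its saddle points: 67 steps of the kind an allylboration of an aldehyde: -36.4 kcal/mol, 38%; this step's own class, 68 steps: -27.8 kcal/mol, 39%; 49 steps of the kind a loss of carbon monoxide from a pyrrole-2,3-dione to an imidoylketene: +39.7 kcal/mol, 75%. Of every 100 steps of this step's class 99 have the bond in C5-C9's place further along at the saddle point, 1 the one in C2-C8's place, and in 0 the two are level or no call can be made; in this step C5-C9 is the further along. A next step of this step's class has 10 points to allow for around the class's median: eight of ten or more of its steps keep within that; less far the more downhill that next step is. At the more reliable ωB97M-V/def2-TZVP the median reaction energy for the loss of carbon monoxide from a pyrrole-2,3-dione to an imidoylketene would be about +31 kcal/mol in place of +39.7 kcal/mol.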